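Let us start with what sits on each reacting atom, reading the two partners as drawn, `O=C1CC[N+:1](=[CH2:3])[N-:2]1` and `COC(=O)OC[C:7]#[CH:4]`. In the first we have a five-membered ring holding both nitrogens. N1 carries the formal positive charge and a double bond out of the ring to the methylene carbon C3, which bears two hydrogens and nothing else. N2 carries the formal negative charge, and its ring neighbours are N1 and the carbonyl carbon. In the second we have a triple bond with two unlike ends. C4 carries a single hydrogen. C7 carries a methylene group, and that methylene is tied through oxygen to the methyl carbonate group. One methylene stands between the carbonate and C7.

The dipole offers C3 and N2, the alkyne offers C4 and C7, and there are two ways to pair them. On the substituted carbon at nitrogen path, C3-C4 and N2-C7 form, which gives `COC(=O)OC[C:7]1=[CH:4][CH2:3][N:1]2CCC(=O)[N:2]21`. On the substituted carbon at carbon path, C3-C7 and N2-C4 form, which gives `COC(=O)OC[C:7]1=[CH:4][N:2]2C(=O)CC[N:1]2[CH2:3]1`. On both paths C3-N1 drops to a single bond, and the triple bond between C4 and C7 ends up as a ring double bond. Both products keep the carbonate arm on C7. The new neighbour of C7 is N2 in one product and C3 in the other.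

What would one expect from these structures alone? The forecaster reasoned that N2 would be the nucleophilic end of the dipole. It reasoned that N2 would seek C4 because the pull of the oxymethylene group on C7 should leave C4 the more positive alkyne carbon. It argued that the substituent would sit at ease beside the exposed methylene C3 and that a place beside N2 and the ring carbonyl would be a tighter one. The forecaster thought that both effects would point the same way and that neither would be strong because a methylene would insulate the substituent. The forecaster expected that the substituted carbon at carbon path would have the lower barrier, and that the insulation would limit the gap.

Unless something else is named, barriers are counted from the separated molecules and given in electronic energy, in the gas phase, at ωB97M-V/def2-TZVP//B3LYP-D3(BJ)/def2-SVP. Concerning the order of the two barriers, the blind forecast that the substituted carbon at carbon path would have the lower barrier does not hold: the barrier in electronic energy above the separated molecules at ωB97M-V/def2-TZVP//B3LYP-D3(BJ)/def2-SVP in the gas phase on the substituted carbon at nitrogen path, 4.8 kcal/mol, is lower than that on the substituted carbon at carbon path, 7.7 kcal/mol. The blind forecast of 2.0 kcal/mol for the gap by which the substituted carbon at carbon path would lie below the other, both barriers taken in electronic energy above the separated molecules at ωB97M-V/def2-TZVP//B3LYP-D3(BJ)/def2-SVP in the gas phase, came out 4.9 kcal/mol too large.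

With both barriers on the board, we go back to the structures and walk each path to its saddle point. We fix the yardstick for the new bonds: the bond orders are of Wiberg's kind, in the IAO basis, at B3LYP-D3(BJ)/def2-SVP. We take the substituted carbon at nitrogen path and look at the two forming bonds, where the saddle point shows lengths of 2.15 Å for C3-C4 and 2.37 Å for N2-C7 at the transition state of the substituted carbon at nitrogen path. C3-C4 has covered 35% of the way to its product bond order, and N2-C7 has covered 20% of the way to its product bond order.

Now we ask the same two questions of the other path, with its pairing of atoms swapped around. On the substituted carbon at carbon path, the saddle point has lengths of 2.20 Å for C3-C7 and 2.23 Å for N2-C4 at the transition state of the substituted carbon at carbon path. C3-C7 has covered 33% of the way to its product bond order, and N2-C4 has covered 25% of the way to its product bond order. Seen side by side, the transition state is early in both paths.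

Now we place the two saddle points on their common zero. The barrier in electronic energy above the separated molecules at ωB97M-V/def2-TZVP//B3LYP-D3(BJ)/def2-SVP in the gas phase of the substituted carbon at nitrogen path lies 2.9 kcal/mol below that of the substituted carbon at carbon path. With that gap on the board, the substituted carbon at nitrogen path is favoured over the substituted carbon at carbon path, of the paths computed.

Next come the two products. The reaction energy in electronic energy between the separate, relaxed molecules of the two sides at ωB97M-V/def2-TZVP//B3LYP-D3(BJ)/def2-SVP in the gas phase on the substituted carbon at carbon path, -61.8 kcal/mol, and that on the substituted carbon at nitrogen path, -61.3 kcal/mol, are about the same. We finish by writing a second pair of barriers on the board, where the barrier in electronic energy above the separated molecules at B3LYP-D3(BJ)/def2-SVP in the gas phase on the substituted carbon at nitrogen path, -1.0 kcal/mol, is lower than that on the substituted carbon at carbon path, 2.7 kcal/mol.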